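Take the step as drawn: `COc1ccccc1[SiH2:3][CH2:6]/[CH:9]=[CH:4]/C>>COc1ccccc1[SiH2:3][C@@H:4](C)[CH:9]=[CH2:6]`. What sits on the reacting atoms? Start at silicon. Si3 carries two hydrogens and a benzene ring, and that ring has a methoxy group on the carbon next to the one bonded to Si3. Now the carbon chain. In the reactant Si3 is bonded to C6, a methylene carbon with two hydrogens. C6 is bonded to C9, which has one hydrogen, and C9 is joined by a double bond to C4. C4 has one hydrogen and a methyl group. The double bond is drawn trans, with C6 and the methyl group on opposite sides. So the two ends of the three-carbon chain differ: C6 bears silicon and hydrogens, and C4 bears the methyl group.

The step drawn here, read from left to right, is a 1,3-silyl shift of an allylsilane.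

What has to change to get from left to right? Read the labels across the arrow. Si3 ends up on C4, the carbon with the methyl group, and C6 ends up with no bond to silicon. The new bond Si3-C4 forms. The old bond Si3-C6 breaks. That makes one bond formed and one bond lost, both at silicon. Two further bonds of the chain change as well. C6-C9 rises to a double bond, and C9-C4 drops to a single bond.

What does the product look like, then? C6 is now a methylene end, with its two hydrogens and a double bond to C9. C9 keeps its one hydrogen and stands between C6 and C4, with no bond to silicon on either side of the arrow. C4 now carries four different groups: the silyl group through Si3, the methyl group, its hydrogen and C9. So C4 is a stereocentre, and the product is drawn as one of its two mirror forms. The reactant has no stereocentre. Silicon keeps its two hydrogens and its benzene ring across the arrow, and the methoxy group stays on its ring carbon.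

How far a bond has come means the share that it has made of its change in Wiberg bond order between the path's two ends; energies are electronic, at B3LYP-D3(BJ)/def2-SVP, in the gas phase, counted from the minimum at the reactant end of the path. 50.7 kcal/mol is the barrier, +4.4 kcal/mol the reaction energy. The saddle point in numbers: Si3-C4 2.32 Å (bond order 0.27) and Si3-C6 2.33 Å (bond order 0.26). There the two forming and breaking bonds have come 51% of their way on the mean; in its class, 45 steps computed alike, the median is 52% and eight of ten lie between 50% and 54%: this step lies at the lower edge of that span, within a point of its end. Up to a reaction energy of +4.2 kcal/mol, their median, these steps make up the less uphill half, with saddle points at a median of 51%; the other half at 53%: in this class the bonds have come less far at the saddle points of the less uphill steps; this step is of the more uphill half. Its class beside two others computed alike, in the order of their median reaction energies; each gives that median and the median of how far the bonds have come at the saddle points: a reduction of a carbonyl group by a borane (hydride from boron to carbon), 133 steps: -41.1 kcal/mol, 31%; a transfer of two hydrogens from formic acid to a carbonyl group, drawn as one step, 124 steps: -17.4 kcal/mol, 42%; this step's class, 45 steps: +4.2 kcal/mol, 52%. Over the steps of this step's class the bond in Si3-C4's place is the further along at the saddle point in 0 of every 100, the one in Si3-C6's place in 100; in 0 the two are level or no call can be made; in this step Si3-C6 is the further along. Within 2 points of the median of this step's class: there lie eight of ten or more of its steps, and so much a next step of the class has to allow for; less far the less uphill that next step is.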